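What did the forecaster have to go on? Only the drawn structures, the list of bonds that change, and the method. It saw no energy, no length and no bond order.

What do the structures show? The reactant is `N/[C:1](=N/O)[C:8](=[O:6])[NH2:9]`, in which C8 carries O6 and N9 and is bonded to C1. The products are `[O+:6]#[C-:8]` and `N[C:1](=NO)[NH2:9]`. Between these pictures C1-N9 forms, C8-C1 breaks and C8-N9 breaks. The reacting atoms C1, C8 and N9 make a ring of three atoms at the saddle point.

How did the forecaster reason toward a barrier? The forecaster argued that two sigma bonds have to be cut at the same carbon. It reasoned that the migrating nitrogen would have to give up its amide conjugation before it could bond to C1. The forecaster thought that C1 would not welcome a further nucleophile. It reasoned that the neighbouring amino and hydroxyimino groups, and the oxygen on C8, would only soften the demand. A very costly climb was therefore expected.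

How did it picture the transition state? The forecaster reasoned that the three bonds should reorganise as one set and that the product side should not be strongly favourable. It therefore expected a central transition state. The new bond to nitrogen was expected to be still long, and the old one was expected to be already stretched.

Bond orders (Wiberg, IAO basis) and IAO charges are ours, at B3LYP-D3(BJ)/def2-SVP on the geometries of the RGD1 data set. The saddle point and the energies are that set's own: electronic energies at B3LYP-D3/TZVP in the gas phase, each side as the set optimised it, each molecule on its own. The set assigned the saddle point to this reaction with a trained classifier, and it reports no path followed from it at a DFT level.

What does the three-membered ring look like? The optimised saddle point has C1-N9 at 1.68 Å at the transition state. For this new bond, the forecast of 1.80 Å for C1-N9 is 0.12 Å longer than the calculated value and counts as a hit.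

And the bond that nitrogen gives up? The same structure has C8-N9 at 1.69 Å. The forecast of 1.70 Å for C8-N9 is 0.01 Å longer than the calculated value and counts as a hit.

What of the third side of the ring? There the geometry shows C8-C1 at 1.57 Å. In bond orders, the bond order of C8-N9 at the transition state, 0.67, is smaller than that of C8-C1, 0.77. Beside these stands C1-N9 with a bond order of 0.62 at the transition state.

How far has each bond come? Counted as shares of the change between reactant and products, C1-N9 has made 54% of its change in bond order, and C8-N9 has made 46% of its change in bond order. For the carbon-carbon side, C8-C1 has made 15% of its change in bond order. C1-N9 is further along than C8-C1 at the transition state, and at the transition state, C8-C1 is less advanced than C8-N9.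

Where does that place the saddle point? On average the three forming and breaking bonds stand at 38% of their change in bond order at the transition state. On the position, the blind forecast that the transition state would be central does not hold: the saddle point is early.

What does the step cost from side to side? The data set has a 17.2 kcal/mol reaction energy. For the back reaction it has a reverse barrier of 69.3 kcal/mol above the separate products.

How high is the climb itself? The calculation gives a barrier above the reactant that comes to 86.5 kcal/mol. Set against this number, the blind forecast of 65.0 kcal/mol for the barrier lies 21.5 kcal/mol under the calculated value.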